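At the reactant end of the path, before any bond has started to change, the step stands as drawn: `CO[C:9](=[CH2:1])[CH2:7][CH2:3][C:6](c1ccccc1)=[CH2:5]>>CO[C:9]([CH2:1][CH2:5][C:6](c1ccccc1)=[CH2:3])=[CH2:7]`. The step drawn here, read from left to right, is a Cope rearrangement.

What is the reactant? It is an open chain with two carbon-carbon double bonds, and six of its carbons take part in the step. Read from one end, these run C1, C9, C7, C3, C6, C5. C1 is joined to C9 by a double bond, and C6 is joined to C5 by a double bond. C7 and C3 are the two methylene carbons that link these double bonds, and a single bond joins them.

What do the reacting atoms bear? C9 carries a methoxy group, attached through its oxygen, and C6 carries a phenyl group. C1 and C5 are methylene ends, and C7 and C3 are methylene carbons, so each of these four atoms has two hydrogens and no other group. Neither substituent stands on an atom of a bond that forms or breaks. The methoxy group stands next to C1 and C7, and the phenyl group stands next to C5 and C3.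

Which bonds form and which break? One of each. C1-C5 forms, a new bond between the two methylene ends. C7-C3 breaks, and the chain is cut at the link between the two methylene carbons.

What becomes of the double bonds? C9-C7 rises to a double bond, and C3-C6 rises to a double bond. C1-C9 drops to a single bond, and C6-C5 drops to a single bond.

What is the product? It is again an open chain, now running C7, C9, C1, C5, C6, C3. C7 and C3 are the methylene ends, and C1 and C5 are the linking methylene carbons. The methoxy group remains on C9 and the phenyl group on C6. With the labels left off, the product has the same structure as the reactant.

What shape do the reacting atoms take at the saddle point? C1, C9, C7, C3, C6 and C5 form a ring of six atoms there, and the ring is a boat.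

How far a bond has come means the share that it has made of its change in Wiberg bond order between the path's two ends; energies are electronic, at B3LYP-D3(BJ)/def2-SVP, in the gas phase, counted from the minimum at the reactant end of the path. 38.5 kcal/mol up to the saddle point, +5.3 kcal/mol from end to end of the path. At the saddle point C1-C5 measures 2.07 Å (bond order 0.51) and C7-C3 measures 2.13 Å (bond order 0.46).

There the two forming and breaking bonds have come 53% of their way on the mean; in its class, 509 steps computed alike, the median is 49% and eight of ten lie between 47% and 53%: this step lies at the upper edge of that span, within a point of its end. Of these steps the half with a reaction energy of -2.0 kcal/mol or under has its saddle points at a median of 48%, the other half at 50%: in this class the bonds have come less far at the saddle points of the steps with the lower reaction energies; this step is of the half with the higher reaction energies. Its class beside two others computed alike, in the order of their median reaction energies; each gives that median and the median of how far the bonds have come at the saddle points: a 1,3-dipolar cycloaddition of a nitrile sulfide to an alkyne, 205 steps: -75.4 kcal/mol, 18%; a transfer of two hydrogens from an amine borane to an imine, 36 steps: -19.1 kcal/mol, 38%; this step's class, 509 steps: -2.0 kcal/mol, 49%. On a next step of this step's class allow for 4 points to either side of the class's median: eight of ten or more of its steps lie within that; less far the lower that next step's reaction energy.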